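Which bonds change in the step below, and how high is its barrier? In the reactant, `CC/[N:1]=[C:9](\C)[N:7](CC(=O)OC)[C:6](C)=O`, N1 carries an ethyl group and is drawn with a double bond to C9. C9 stands between the two nitrogens and bears a methyl group. N7 is joined to C9 by a single bond and carries two further groups: a methylene group that leads on to a methyl ester, and an acetyl group, whose carbonyl carbon is C6. C6 is bonded to N7, to its carbonyl oxygen and to a methyl group. The ester carbon is separated from N7 by the methylene group. The product is `CC[N:1](/[C:9](C)=[N:7]/CC(=O)OC)[C:6](C)=O`. As drawn, from left to right, this step is a 1,3-shift of an acyl group between the two nitrogens of an amidine. Neither molecule holds a ring, and neither carries a formal charge, so the two structures are neutral open-chain isomers. At C6 the nitrogen partner changes: C6-N1 forms and C6-N7 breaks. C6 keeps its carbonyl oxygen and its methyl group throughout. The bonds to C9 rearrange in the same step: N7-C9 rises to a double bond, and C9-N1 drops to a single bond. In the product, N1 bears the ethyl group, the acetyl group and a single bond to C9, and N7 bears the ester-carrying methylene group and a double bond to C9. The geometries come from B3LYP-D3(BJ)/def2-SVP; the barriers, electronic energies in the gas phase, count from the reactant at its lowest located minimum. At B3LYP-D3(BJ)/def2-SVP this step's barrier is 30.0 kcal/mol, at ωB97M-V/def2-TZVP 31.0 kcal/mol: a move by +1.0 kcal/mol. That move has a median of +1.5 kcal/mol in its class (30 steps computed alike) and runs from +0.6 kcal/mol to +2.7 kcal/mol in eight of ten: this step lies inside that span. Add the class's median to a barrier at B3LYP-D3(BJ)/def2-SVP: in eight of ten or more of these steps the sum lay within 1.2 kcal/mol of the barrier at ωB97M-V/def2-TZVP; on a next step of the class allow for as much. Tried on this step: 31.5 kcal/mol expected, 31.0 kcal/mol found at ωB97M-V/def2-TZVP: off by 0.5 kcal/mol, inside the allowance.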